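Read the drawing first and trust nothing else: `C/[N:7]=[CH:5]/C.N/[CH:8]=[N:1]/O>>C[N:7]1[C@H:8](N)[N:1](O)[C@@H:5]1C`. In `C/[CH:5]=[N:7]/C`, C5 bears a methyl group and one hydrogen, and N7 bears a methyl group. In `N/[CH:8]=[N:1]/O`, C8 bears an amino group and one hydrogen, and N1 bears a hydroxyl group. C5-N1 forms and N7-C8 forms; C5-N7 drops to a single bond and C8-N1 drops to a single bond. The drawn product holds a four-membered ring with its two nitrogens on opposite corners.

The forecaster judged C5 the electrophilic end of its double bond. The forecaster thought the lone pair of N1 an unusually good nucleophile and C8 a poor electrophile. First contact should therefore come from N1 reaching for C5, and N7 would then swing onto C8. So C5-N1 was expected to form before N7-C8. The forecaster argued that a synchronous closure of two double bonds across a four-membered ring would be electronically disfavoured. It expected one bond to be well advanced before the other began. The forecaster concluded that the path would run in two stages and that the transition state would be central. The forecaster reasoned that two neutral molecules and a four-membered ring in the making would weigh on the barrier.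

Now the calculation takes over. What follows is electronic energy at B3LYP-D3(BJ)/def2-SVP in the gas phase wherever nothing else is named, with each barrier counted from the complex of the two partners. By bond order is meant the Wiberg bond order in the IAO basis, by charge the IAO charge.

Where does the transition state lie? The transition state lies at 39% of the stretch of the path in which the bonds change. As for its position, the blind forecast that the transition state would be central does not hold: judged by how far the bond changes have come, the transition state is early. How long are C5-N1 and N7-C8 at that saddle point, and what do their bond orders say? 39% into the stretch of the path in which the bonds change, the electronic energy at B3LYP-D3(BJ)/def2-SVP in the gas phase stands at 61.9 kcal/mol above the complex of the two partners; C5-N1 is 1.85 Å long (bond order 0.47), N7-C8 is 2.13 Å long (0.27).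

What does the climb to that point cost? The calculation returns a 61.9 kcal/mol barrier in electronic energy above the complex of the two partners at B3LYP-D3(BJ)/def2-SVP in the gas phase. Beside it stands a 60.5 kcal/mol barrier in electronic energy above the complex of the two partners at ωB97M-V/def2-TZVP//B3LYP-D3(BJ)/def2-SVP in the gas phase. The blind forecast of 39.0 kcal/mol for the barrier in electronic energy above the complex of the two partners at B3LYP-D3(BJ)/def2-SVP in the gas phase lies 22.9 kcal/mol under the calculated value.

And what do C5-N1 and N7-C8 show on the far side of that saddle point? 77% into the stretch of the path in which the bonds change, the electronic energy at B3LYP-D3(BJ)/def2-SVP in the gas phase stands at 39.1 kcal/mol above the complex of the two partners; C5-N1 is 1.57 Å long (bond order 0.89), N7-C8 is 1.85 Å long (0.72). The point at 77% of that stretch is not the path's end: its energy stands 32.2 kcal/mol above the minimum at the product end of the path. The calculation gives a reaction energy in electronic energy between the minima at the two ends of the path at B3LYP-D3(BJ)/def2-SVP in the gas phase that comes to 6.9 kcal/mol.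

What of the stages along the path? The blind forecast that the path would run in two stages does not hold: the path has a single stage. The forecast that C5-N1 would change before N7-C8 along the path has the numbers leaning in its favour: they put C5-N1 ahead, though not by enough on every measure for a firm call.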